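The bonds to make and break, read off `C/[N:6]=[CH:3]/[CH:9]=[C:8](/c1cccc(Cl)c1)[O:7][C:5](C)=O>>C[N:6](/[CH:3]=[CH:9]\[C:8](c1cccc(Cl)c1)=[O:7])[C:5](C)=O`: N6-C5 to make, O7-C5 to break.

As drawn, from left to right, this step is a 1,5-shift of an acyl group from oxygen to nitrogen.

Left side: one open chain of five atoms runs from N6 to O7, with bonds alternating double, single, double, single. N6 is double-bonded to C3, C3 is single-bonded to C9, C9 is double-bonded to C8, and C8 is single-bonded to O7. N6 and O7 stand at the two ends of this chain, with C3, C9 and C8 between them, so the acetyl group goes from one end of the chain to the other.

What sits on these atoms: N6 carries a methyl group. C3 and C9 carry one hydrogen each. C8 carries the aryl ring, a phenyl with chlorine meta to the point of attachment. O7 carries the acetyl group through C5, and C5 has its own methyl group and a doubly bonded oxygen. That oxygen has no label and is doubly bonded on both sides of the arrow. The methyl on N6, the aryl ring and its chlorine also appear unchanged on both sides. One molecule stands on each side, with the same atoms and no formal charges.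

Four bonds of the chain change order in the same step. N6-C3 drops to a single bond. C3-C9 rises to a double bond. C9-C8 drops to a single bond. C8-O7 rises to a double bond.

New in the product: N6 now bears three single bonds, to its methyl group, to C3 and to the acetyl carbon C5, so it is an amide nitrogen. C8 is now a ketone carbon, with O7 as its doubly bonded oxygen and no substituent on O7.

Counted from the reactant at its lowest located minimum; in this class one molecule passes through the saddle point; all at B3LYP-D3(BJ)/def2-SVP, geometries and harmonic frequencies too, as an ideal gas at 298.15 K and 1 atm. From electronic to Gibbs free energy a barrier adds three changes: zero-point energy, thermal enthalpy, and entropy times minus the temperature. This reaction's barrier: 7.5 kcal/mol in electronic energy, 10.0 kcal/mol in free energy; the correction is +2.5 kcal/mol. By itself the entropy term is +3.2 kcal/mol: on one molecule's way to the saddle point, translation and nearly all rotation stay as they were. Over 96 counted reactions of the class: a median of +2.0 kcal/mol, +1.2 kcal/mol to +2.5 kcal/mol for four in five; here it lies at the upper end of that range. Among these reactions a correction of +2.0 kcal/mol brought the electronic barrier to the one in free energy, within a margin of 0.8 kcal/mol, in at least four cases in five. For this reaction the sum is 9.5 kcal/mol, the computed barrier 10.0 kcal/mol: a gap of 0.5 kcal/mol, inside the margin.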